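Start with the bonds that have to be made and broken, by their atom labels, and read them off the reaction as drawn: `C[OH:1].[H]/N=[CH:2]/[CH2:9]O>>O[CH3:9].[H]/N=[CH:2]/[O:1]C`. A carbon-hydrogen bond forms, a carbon-oxygen bond forms, a carbon-carbon bond breaks and a hydrogen-oxygen bond breaks: this step and the other members of its class, steps that start from two molecules, taken from a public data set and computed anew, share this pattern of bonds. In the steps of one class the same bonds change and the same ones share an atom; the members have at most 10 non-hydrogen atoms. Now put the labels on it, and you have the whole list of changes: C9-H1 forms and C2-O1 forms, while O1-H1 breaks and C9-C2 breaks. What are the two molecules? The one on the left is methanol, where O1 carries a methyl group and H1. The other is a chain of two carbons. Look at C2: it carries one hydrogen and is double-bonded to a nitrogen that bears a hydrogen of its own. And C9, its neighbour? That is a methylene carbon with a hydroxyl group on it. What do you meet at the saddle point? The reacting atoms form a ring of four atoms, and going round it you pass O1, H1, C9 and C2, then O1 again. What is new in the products? C9 now bears the former H1 and stands in a new molecule of methanol; C2 now bears O1 with its methyl group, in the place of C9. Measured from the separated molecules, the two barriers share one level, B3LYP-D3(BJ)/def2-SVP in the gas phase, which also gave geometries and harmonic frequencies; in this class two molecules meet at the saddle point. To the electronic barrier is added the change in zero-point energy, the energy that a molecule's vibrations keep even at absolute zero. For this step the calculation gives 77.4 kcal/mol in electronic energy and 74.1 kcal/mol with zero-point energy: its correction is -3.3 kcal/mol. 66 steps of the class are counted: their median correction is -3.2 kcal/mol, and four of five run from -4.1 kcal/mol to -1.3 kcal/mol; this step's correction lies inside that range. An estimate for a further step of the class: its electronic barrier with 3.2 kcal/mol taken off, give or take 1.9 kcal/mol; at least four counted steps in five bear that out. On this step the rule predicts 74.2 kcal/mol, the calculation finds 74.1 kcal/mol, 0.1 kcal/mol away, inside the margin. With the geometries unchanged, a better level, ωB97M-V/def2-TZVP, gives this step an electronic barrier of 84.7 kcal/mol.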